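`CS[C:6](=[S:7])[O:5][c:1]1ccccc1>>CS[C:6]([S:7][c:1]1ccccc1)=[O:5]`

`CCOc1cc[c:1]([O:5][C:6](SC)=[S:7])cc1>>CCOc1cc[c:1]([S:7][C:6](SC)=[O:5])cc1`

The two reactions drawn here belong to one class: read from left to right, each is a 1,3 shift of an aryl group from oxygen to sulfur in O-aryl thiono compounds.

The hydrogen member and the ethoxy member share one reacting core: an aryl ring bound through its carbon C1 to O5, with O5 bound to the thiocarbonyl carbon C6. C6 carries a double bond to S7 and a single bond to the sulfur of a methylthio group, and that group stays on C6 from reactant to product. In both members, a new C1-S7 bond forms and the C1-O5 bond breaks. The O5-C6 bond rises to a double bond, and the C6-S7 bond drops to a single bond. The two members differ in one group. In the hydrogen member the aryl ring is a plain phenyl group, with a hydrogen on the ring carbon para to C1. In the ethoxy member an ethoxy group stands in place of that hydrogen. It sits on neither an atom that gains or loses a bond nor a neighbour of one, but further off, three ring bonds from C1. Each product is a carbonyl compound with two sulfur atoms on C6, the methylthio sulfur and S7, and S7 now bears the aryl ring.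

No lower barrier is named where the two lie within 1.0 kcal/mol; no structure is optimised anew for either level: the geometries are those of B3LYP-D3(BJ)/def2-SVP; the kind of energy and the medium stay the same throughout: electronic energy, in the gas phase; both members' barriers are counted from the reactant at its lowest located minimum. At B3LYP/def2-SVP the barrier is 40.7 kcal/mol for the hydrogen member and 42.6 kcal/mol for the ethoxy member; the hydrogen member's is the lower by 1.9 kcal/mol. At B3LYP-D3(BJ)/def2-SVP the calculation gives 40.4 kcal/mol for the hydrogen member and 42.4 kcal/mol for the ethoxy member; the hydrogen member's is the lower by 2.0 kcal/mol. From B3LYP/def2-SVP to B3LYP-D3(BJ)/def2-SVP the hydrogen member's barrier moves by -0.3 kcal/mol and the ethoxy member's by -0.2 kcal/mol; taken as the ethoxy member's barrier less the hydrogen member's, the gap is +1.9 kcal/mol at B3LYP/def2-SVP and +2.0 kcal/mol at B3LYP-D3(BJ)/def2-SVP, a move of 0.1 kcal/mol. Taking the counted pairs of the class together, 177 pairs of 162 reactions, a single barrier moves by a median of 0.3 kcal/mol, the gap of a pair by a median of 0.1 kcal/mol, signs left aside; eight of ten gaps stay within 0.5 kcal/mol; where the gap is called at B3LYP/def2-SVP, in 55 pairs, the order holds at B3LYP-D3(BJ)/def2-SVP in 46, turns in none and is too close to call in 9; this pair is one of those counted. For a further pair of this class, carry the gap over from B3LYP/def2-SVP to B3LYP-D3(BJ)/def2-SVP unchanged and allow 0.5 kcal/mol, which covers eight cases of ten; a single barrier is another matter: its median move, 0.3 kcal/mol, is at least twice the gap's, 0.1 kcal/mol; the 0.5 kcal/mol comes from the spread of the gaps' moves and says nothing of the error of either level. The gap of this pair moves by 0.1 kcal/mol, which lies within the 0.5 kcal/mol that covers eight cases of ten; the hydrogen member has the lower barrier at B3LYP/def2-SVP and at B3LYP-D3(BJ)/def2-SVP alike: the order holds.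

How often such an estimate holds was counted on some computed cases of the class; for further cases it may hold less often.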